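What can the structures of these two molecules tell me, and what margin do I keep on the barrier of a further reaction of the same class?

Start with the groups on and next to the reacting atoms, which you can read straight off the drawing: `C[CH:4]=[C:1]=O.O=[C:3]=[CH:6]F>>C[C@H:4]1[C:1](=O)[C@H:6](F)[C:3]1=O`. As drawn, from left to right, this step is a [2+2] cycloaddition of two ketenes to a cyclobutane-1,3-dione.

Take the left-hand ketene. C4 carries a methyl group and a hydrogen, and it is double-bonded to C1. C1 is the middle carbon of the ketene unit: it has one double bond to C4 and one to oxygen, and it carries no other group. Now the right-hand ketene. C6 carries a fluorine and a hydrogen, and it is double-bonded to C3. C3 is the middle carbon of this unit, with a double bond to oxygen as well and no other group. The methyl group and the fluorine therefore each stand directly on a reacting atom, and each oxygen stands on a reacting atom too.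

Two bonds form between the molecules. C4-C3 forms, which ties the methyl-bearing carbon of the left-hand ketene to the middle carbon of the right-hand one. C1-C6 forms, which ties the middle carbon of the left-hand ketene to the fluorine-bearing carbon of the right-hand one. In the same step, C4-C1 drops to a single bond, and C6-C3 drops to a single bond. Nothing is drawn as breaking: every atom of the two ketenes stays in the product, and the two carbon-oxygen double bonds are drawn on both sides of the arrow.

What is new in the product is one ring of four carbon atoms. C1 and C3 now each bear their oxygen as ketone carbons of that ring. C4 now bears the methyl group and a hydrogen, C6 the fluorine and a hydrogen, and each of these two atoms is drawn with a defined configuration.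

Both barriers count from the separated molecules, at B3LYP-D3(BJ)/def2-SVP, with geometries and harmonic frequencies of that level, as ideal gases at 298.15 K and 1 atm each; in this class two molecules meet at the saddle point. The Gibbs free energy of activation is the electronic barrier plus the changes in zero-point energy and thermal enthalpy, plus the entropy term, which is minus the temperature times the change in entropy. This reaction's barrier: 4.3 kcal/mol in electronic energy, 18.1 kcal/mol in free energy; the correction is +13.8 kcal/mol. Two molecules become one unit at the saddle point, so free motion turns into vibration: the entropy term alone comes to +12.8 kcal/mol. 99 reactions of the class are counted: their median correction is +13.8 kcal/mol, and four of five run from +12.9 kcal/mol to +14.7 kcal/mol; here it lies inside that range. What to try on a further reaction of the class: add 13.8 kcal/mol, allow a margin of 0.9 kcal/mol; at least four cases in five stayed inside that. For this reaction the sum is 18.1 kcal/mol, the computed barrier 18.1 kcal/mol: a gap of 0.0 kcal/mol, inside the margin.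

How often such an estimate holds was counted on some computed cases of the class; for further cases it may hold less often.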